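`CC(C)[C:5]#[N+:9][O-:3].C[C:4](C(F)(F)F)=[CH2:1]`

I start with the bonds. C5-C4 forms. O3-C1 forms. Those are the only new bonds, and no bond is broken outright. The rest is a shuffle of bond orders inside the two partners.

Let me put the partners down. One is `CC(C)[C:5]#[N+:9][O-:3]`. In it C5 carries an isopropyl group and is triply bonded to N9, which bears the positive formal charge. O3 hangs on N9 and bears the negative one. The other partner is `C[C:4](C(F)(F)F)=[CH2:1]`. Here C1 is the methylene end of the alkene. C4 carries a methyl group and the trifluoromethyl group.

Now the product, `CC(C)[C:5]1=[N:9][O:3][CH2:1][C@:4]1(C)C(F)(F)F`. I trace the ring: C5, N9, O3, C1, C4, and round again to C5. Five atoms. C5-N9 drops to a double bond. C4-C1 drops to a single bond. C4 ends up with four different neighbours, so it is a stereocentre. At the transition state the reacting atoms form a ring of five as well.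

What is open? Where on the path does the transition state lie? Do the two new bonds change as a pair or one by one? How high is the climb?

I fix my conventions and then walk. For energies, the level is B3LYP-D3(BJ)/def2-SVP in the gas phase and the energies are given in electronic energy, unless something else is named; a barrier is counted from the complex of the two partners. For the bookkeeping of bonds, the bond orders are of Wiberg's kind, in the IAO basis and the charges are IAO charges.

I walk from the reactant end. I watch the two gaps, carbon to carbon and oxygen to carbon. On the way up, at 26% of the stretch of the path in which the bonds change the electronic energy at B3LYP-D3(BJ)/def2-SVP in the gas phase is 14.3 kcal/mol above the complex of the two partners, with C5-C4 at 2.41 Å (bond order 0.15), O3-C1 at 2.31 Å (0.16).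

Next I want the top of the hill. Where is it? In the calculation, the transition state comes at 40% of the stretch of the path in which the bonds change. And how does that place rank? Judged by how far the bond changes have come, the transition state is early.

Now the pair of new bonds at that spot. Which one has come further? The computed bond orders say that at the transition state, C5-C4 and O3-C1 are about equally far along. I check the midpoints of both changes too. C5-C4 reaches half of its change at 54% of the stretch of the path in which the bonds change. O3-C1 reaches half of its change at 55% of that stretch. Is there any stop on the way, any intermediate? The path runs in one stage.

Now the height. The climb comes out as a 16.1 kcal/mol barrier in electronic energy above the complex of the two partners at B3LYP-D3(BJ)/def2-SVP in the gas phase. On the same geometries, a second method yields an 18.6 kcal/mol barrier in electronic energy above the complex of the two partners at ωB97M-V/def2-TZVP//B3LYP-D3(BJ)/def2-SVP in the gas phase.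

One thing is left. I go on to the product end and look at the same two contacts once again, now as sides of the ring. There, at 95% of the stretch of the path in which the bonds change the electronic energy at B3LYP-D3(BJ)/def2-SVP in the gas phase is 20.4 kcal/mol below the complex of the two partners, with C5-C4 at 1.68 Å (bond order 0.88), O3-C1 at 1.58 Å (0.87).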